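What could the forecaster see, and what not? It had the two drawn structures, the bonds that change, and the level and medium; it had no number of the calculation. The reactant is `C[C:3]1(N)[C:8](=O)[C:5]1(O)[C:9]#N`, the product `C/[C:3](N)=[C:5](/O)[C:8](=O)[C:9]#N`.

What do the drawings themselves say? In the reactant C3, C8 and C5 make a ring of three carbon atoms. C3 bears a methyl and an amino group, C8 is a carbonyl carbon, and C5 bears a hydroxyl group and the cyano carbon C9. In the product the ring is open. C8-C3 breaks, C5-C9 breaks, and C8-C9 forms, so the cyano group stands on the carbonyl carbon. C5-C3 rises to a double bond. The four reacting atoms form a ring of four at the transition state.

How high did the forecaster think the barrier would be? The forecaster reasoned that opening the small ring and gaining a conjugated chain between the amino group and the carbonyl group would bring the barrier down. It reasoned that a group must nonetheless shift from one carbon to its neighbour, so that the barrier should come out middling.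

Where did it expect the cyano carbon to be? The forecaster thought that cyano groups migrate with some ease, because the migrating carbon could carry partial negative charge that the nitrile steadies. It therefore expected C9 to bridge C5 and C8 in a fairly even way, and it expected the breaking bond to be stretched and the forming bond to be somewhat the longer of the two.

And the position of the transition state? The forecaster judged that a product lying well below the reactant would be set against the reorganisation of the skeleton that the step needs, and it concluded that the transition state would be central.

What does the geometry of the saddle point look like? The calculation gives C5-C9 at 1.70 Å and C8-C3 at 2.04 Å and C8-C9 at 1.71 Å at the transition state. On the ring bond and the departing cyano bond: C5-C9 at the transition state, 1.70 Å, is shorter than C8-C3, 2.04 Å.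

How much bonding is left in each? A word on definitions comes here: charges are IAO charges and bond orders are Wiberg bond orders in the IAO basis, at B3LYP-D3(BJ)/def2-SVP on the data set's geometries. The calculation then finds a bond order of 0.61 for C5-C9 at the transition state, a bond order of 0.54 for C8-C9 and a bond order of 0.33 for C8-C3. For the fourth bond it finds a bond order of 1.02 for C5-C3. On the share of change: C5-C9 has made 42% of its change in bond order, C8-C3 has made 65% of its change in bond order, and C8-C9 has made 53% of its change in bond order. Over all three, the three forming and breaking bonds have made 53% of their change in bond order on average.

How is the charge spread over the four atoms? The calculation puts a charge of 0.02 e on C9 and a charge of 0.27 e on C8, and beside them a charge of 0.12 e on C3 and a charge of 0.17 e on C5.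

What are the energies? On the convention: what follows is electronic energy at B3LYP-D3/TZVP in the gas phase wherever nothing else is named, with each barrier counted from the reactant as the data set optimised it on its own. The energies are the RGD1 data set's own, at B3LYP-D3/TZVP; the set assigned the saddle point to this reaction with a trained classifier and reports no path followed from it at a DFT level; bond orders and charges are ours, at B3LYP-D3(BJ)/def2-SVP on the data set's geometries. The data set lists this step in the opposite direction: the side told here as the reactant is the one that it lists as the product, and the barrier told here is counted from the data set's own energies of the saddle point and of that side. The calculation gives a barrier in electronic energy at B3LYP-D3/TZVP in the gas phase (above the reactant as the data set optimised it on its own) that comes to 57.3 kcal/mol. For the two sides it gives a reaction energy in electronic energy at B3LYP-D3/TZVP in the gas phase (between the molecules of the two sides, each as the data set optimised it on its own) that comes to -43.1 kcal/mol. The way back has a reverse barrier of 100.4 kcal/mol in electronic energy at B3LYP-D3/TZVP in the gas phase (above the product as the data set optimised it on its own).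

What became of each item? On the barrier: the blind forecast of 28.0 kcal/mol for the barrier in electronic energy at B3LYP-D3/TZVP in the gas phase (above the reactant as the data set optimised it on its own) lies 29.3 kcal/mol under the calculated value. On the breaking cyano bond: the blind forecast of 1.85 Å for C5-C9 at the transition state is 0.15 Å longer than the calculated value and counts as a hit. On the forming cyano bond: the forecast of 2.05 Å for C8-C9 is 0.34 Å longer than the calculated value. On the position of the saddle point: the blind forecast that the transition state would be central holds: the saddle point is central.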